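`N[N:4]=[C:7]=O.N[CH:9]=[O:2]`

Which of the bonds N4-C9, C7-O2, C9-O2 and N4-C7 have to be made, and which reduced to single bonds, in `N[N:4]=[C:7]=O.N[CH:9]=[O:2]>>N[N:4]1[C:7](=O)[O:2][CH:9]1N`?

Sorted by what happens to the bonds, this step stands with steps that start from two molecules, from a public data set, recomputed alike, in which likewise a carbon-nitrogen bond forms, a carbon-oxygen bond forms, a carbon-nitrogen double bond becomes a single bond and a carbon-oxygen double bond becomes a single bond. The sorting looks at the changing bonds and at which of them share an atom, at nothing beyond in the molecules; the members hold up to 9 non-hydrogen atoms.

What are the two molecules? The first is an isocyanate whose nitrogen, N4, carries an amino group. N4 is double-bonded to C7, and C7 also carries a terminal oxygen through a second double bond. The second molecule is formamide: C9 carries a hydrogen and an amino group and is double-bonded to O2.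

Which atoms of the two molecules meet? N4-C9 forms, joining the nitrogen of the isocyanate to the carbon of formamide. C7-O2 forms, joining the carbon of the isocyanate to the oxygen of formamide.

What happens to the double bonds at these atoms? C9-O2 drops to a single bond, and N4-C7 drops to a single bond.

What shape does the saddle point have? There the reacting atoms form a ring of four atoms.

What is new in the product? The product is a four-membered ring.

What does each ring atom now bear? C9 is a saturated carbon with its hydrogen and amino group. C7 is the carbonyl carbon of a cyclic carbamate. N4 has three single bonds, one of them to its amino group.

Counted from the separated molecules: electronic energies, gas phase, geometries from B3LYP-D3(BJ)/def2-SVP throughout.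

Between M06-2X/def2-TZVP and ωB97M-V/def2-TZVP this step's barrier moves by -1.2 kcal/mol: from 20.3 kcal/mol to 19.1 kcal/mol. Among the 88 steps of its class computed alike the median move is -1.5 kcal/mol; between -2.3 kcal/mol and -0.9 kcal/mol lie eight of ten: this step lies inside that span. The barrier at ωB97M-V/def2-TZVP of a next step computed alike is estimated by its barrier at M06-2X/def2-TZVP with the class's median added, give or take 0.8 kcal/mol: it held in eight of ten or more of these steps. With nothing added this step's barriers at M06-2X/def2-TZVP and at ωB97M-V/def2-TZVP lie 1.2 kcal/mol apart; once the median is added the distance is 0.3 kcal/mol (the sum: 18.8 kcal/mol): within the allowance. This step belongs to the 88 steps counted.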